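A: The problem as set: for `O=[CH:2][O:1][C@H:5]1C[O:4]1>>O=[CH:2][O:4]C[CH:5]=[O:1]`, how high is the barrier above the reactant, and what is the reaction energy? The convention comes next.

The data set of Grambow, Pattanaik and Green gives the saddle point and the energies at B97-D3/def2-mSVP: electronic energies in the gas phase, each side as the set optimised it. Ours, at B3LYP-D3(BJ)/def2-SVP on the set's geometries, are the bond orders (Wiberg, IAO basis), the IAO charges and any energy named at that level. The set checked that the motion of the imaginary mode fits the bonds that change, and it reports no path followed down from the saddle point. In the set the step runs the other way round, from the side told here as the product; the barrier at the set's level is counted from the set's own energies of the saddle point and of the side told here as the reactant.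

B: Begin with the drawing. What is bonded to what?

A: In the reactant `O=[CH:2][O:1][C@H:5]1C[O:4]1` the formyl carbon C2 is bonded to O1, and O1 is bonded to C5. C5 and O4 belong to a three-membered ring. In the product `O=[CH:2][O:4]C[CH:5]=[O:1]` C2 is bonded to O4, and C5 is an aldehyde carbon with O1 as its oxygen.

B: Which bonds change, then?

A: C5-O4 breaks and O1-C2 breaks. O4-C2 forms. O1-C5 rises to a double bond. At the saddle point the reacting atoms O1, C2, O4 and C5 form a ring of four atoms.

B: What would one expect for the height, from the structures alone?

A: The forecaster reasoned that a four-membered arrangement should give poor orbital alignment for attack at the formyl carbon. It reasoned that O1 should be a poor leaving group until the small ring has begun to open, and that the ring oxygen should be a weak nucleophile. A neutral, uncatalysed acyl shift was therefore expected to demand a high activation energy.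

B: And the geometry around C2?

A: The forecaster pictured C2 bound to both oxygens, with the new bond expected to be still somewhat long and the breaking one expected to be already stretched.

B: Now the energies.

A: The climb comes out as a barrier above the reactant that comes to 32.6 kcal/mol. On that height, the blind forecast of 40.0 kcal/mol for the barrier was 7.4 kcal/mol too high.

B: The other side?

A: The calculation gives a reaction energy of -21.4 kcal/mol. The way back has a reverse barrier above the product that comes to 54.0 kcal/mol.

B: What does the four-membered ring look like at the saddle point?

A: The optimised structure has lengths of 1.78 Å for C5-O4 and 1.77 Å for O1-C2 and 1.89 Å for O4-C2 at the transition state. For the bond that breaks at C2: the forecast of 1.75 Å for O1-C2 was 0.02 Å too short, which counts as a hit. The forecast of 1.85 Å for O4-C2 was 0.04 Å too short, which counts as a hit.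

B: How far have the bonds come?

A: By bond order, O1-C2 stands at 56% of its change in bond order, and O4-C2 stands at 37% of its change in bond order. For the ring bond, C5-O4 stands at 49% of its change in bond order. O1-C5 shows a bond order of 1.34 for O1-C5.

B: And the position of the saddle point overall?

A: On average the three forming and breaking bonds stand at 47% of their change in bond order, and the transition state is central.

Answer: a barrier of 32.6 kcal/mol above the reactant at B97-D3/def2-mSVP; a reaction energy of -21.4 kcal/mol at B97-D3/def2-mSVP.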